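`CC(C)(C)[C:1]#[N+:5][CH2-:2].CCO[C:7]#[CH:8]>>CCO[C:7]1=[CH:8][CH2:2][N:5]=[C:1]1C(C)(C)C`

`CC(C)(C)[C:1]#[N+:5][CH2-:2].C1CC1[C:7]#[CH:8]>>CC(C)(C)[C:1]1=[N:5][CH2:2][CH:8]=[C:7]1C1CC1`

One class holds both reactions shown: taken from left to right as drawn, either one is a 1,3-dipolar cycloaddition of a nitrile ylide to an alkyne.

One group is changed between the two reactions: the alkyne of the ethoxy member carries an ethoxy group on C7, and the alkyne of the cyclopropyl member carries a cyclopropyl group on that atom. The left-hand side of each reaction holds two separate molecules. One is the nitrile ylide, shared by both members: a tert-butyl group on C1, C1 triple-bonded to N5, which bears a positive formal charge, and N5 joined to C2, a methylene end with a negative formal charge. The other is the alkyne, with C7 triple-bonded to C8 and one hydrogen on C8. The right-hand side of each reaction holds a single molecule with a five-membered ring and no formal charges. The ring runs from C1 through N5, C2, C8 and C7 back to C1. The right-hand side has two bonds that the left-hand side has not: C1-C7 and C2-C8. The drawing shows no bond broken outright, but C7-C8 is a double bond on the right, and the ylide's carbon-nitrogen triple bond is a double bond there too. The changed group stands directly on C7, an atom whose bonds change, on both sides: on the left on an alkyne carbon, on the right on a ring carbon. The ethoxy member has it attached through oxygen, the cyclopropyl member through a ring carbon of the group.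

For both members the reaction energy is taken between the separate, relaxed molecules of the two sides, right-hand side less left-hand side; neither the kind of energy nor the medium changes: each number is an electronic reaction energy in the gas phase; which member has the lower, that is the more negative, reaction energy is said only for differences above 1.0 kcal/mol; the four numbers rest on the structures optimised at B3LYP-D3(BJ)/def2-SVP. At B3LYP-D3(BJ)/def2-SVP the reaction energy of the ethoxy member is -103.2 kcal/mol and that of the cyclopropyl member -91.0 kcal/mol; the difference comes to 12.2 kcal/mol, and the lower value belongs to the ethoxy member. For the reaction energy at ωB97M-V/def2-TZVP the calculation returns -106.5 kcal/mol for the ethoxy member and -94.6 kcal/mol for the cyclopropyl member; the two differ by 11.9 kcal/mol, with the ethoxy member the lower. The difference, the cyclopropyl member's reaction energy less the ethoxy member's, is itself a reaction energy: that of a formal exchange, the cyclopropyl member's reaction run forwards and the ethoxy member's run backwards. The shifts from B3LYP-D3(BJ)/def2-SVP to ωB97M-V/def2-TZVP are -3.3 kcal/mol (the ethoxy member) and -3.6 kcal/mol (the cyclopropyl member): the difference goes from +12.2 kcal/mol to +11.9 kcal/mol, a change of 0.3 kcal/mol. From 187 reactions of this class 175 pairs were formed and counted: one reaction energy shifts by 2.7 kcal/mol and a pair's difference by 0.3 kcal/mol (median sizes); in eight pairs out of ten the difference changes by 0.8 kcal/mol at most; of 99 pairs with a lower member at B3LYP-D3(BJ)/def2-SVP, that member is still the lower at ωB97M-V/def2-TZVP in 86, the other one in none, and the call is too close in 13; this pair was itself counted. Looking ahead to the next pair of this class, no correction is applied: the difference at B3LYP-D3(BJ)/def2-SVP is taken over at ωB97M-V/def2-TZVP, and eight times out of ten that misses by 0.8 kcal/mol or less; the ranking is kept in 86 of 99 ranked pairs; single reaction energies are shifted at least twice as much, 2.7 kcal/mol against 0.3 kcal/mol in the median; agreement between the two settings is counted; the accuracy of either level is a separate matter. This pair's own difference changes by 0.3 kcal/mol between the two settings, within the rule's 0.8 kcal/mol; the ranking is the same both times: the ethoxy member lies lower at B3LYP-D3(BJ)/def2-SVP and at ωB97M-V/def2-TZVP.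

How often such an estimate holds was counted on some computed cases of the class; for further cases it may hold less often.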